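Question: for the reaction `COC(=O)C[N-:4]/[N+:1](C)=[N:9]/C.FC(F)(F)[C:8]#[CH:7]>>COC(=O)C[N:4]1[N:1](C)[N:9](C)[C:8](C(F)(F)F)=[CH:7]1`, which bonds change, how does the barrier of this step stand among the steps of its class, and what allowance does that give for a next step?

Two bonds have to be made, N9-C8 and N4-C7, and two drawn multiple bonds, N9-N1 and C8-C7, each have to give up one bond order. As drawn, from left to right, this step is a 1,3-dipolar cycloaddition of an azimine to an alkyne.

The azimine `C/[N:9]=[N+:1](\C)[N-:4]CC(=O)OC` is an open chain of three nitrogen atoms: N4, N1 and N9. N4 is an end of the chain; it carries the formal negative charge and a methylene group, and that methylene group carries a methyl ester. N1 is the middle atom, with the formal positive charge and a methyl group. N9 is the other end; it carries a methyl group and is joined to N1 by a double bond, whereas N1-N4 is drawn as a single bond on both sides of the arrow. The alkyne `[CH:7]#[C:8]C(F)(F)F` is terminal: C7 carries a hydrogen, C8 carries a trifluoromethyl group, and C8-C7 is the triple bond.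

N9 bonds to C8, and N4 bonds to C7. N9-N1 drops to a single bond, and C8-C7 is a double bond in the product. No bond breaks in this step. The product `COC(=O)C[N:4]1[CH:7]=[C:8](C(F)(F)F)[N:9](C)[N:1]1C` has a new five-membered ring of N4, N1, N9, C8 and C7 and carries no formal charges. The ring bears the methylene group with its ester on N4, a methyl group each on N1 and N9, the trifluoromethyl group on C8 and a hydrogen on C7.

Geometries from B3LYP-D3(BJ)/def2-SVP; on them electronic energies in the gas phase, barriers from the separated molecules. From M06-2X/def2-TZVP to ωB97M-V/def2-TZVP this step's barrier goes from 12.4 kcal/mol to 12.0 kcal/mol: by -0.4 kcal/mol. The class's own record, 255 steps computed alike: a median move of -0.9 kcal/mol, eight of ten from -1.7 kcal/mol to -0.2 kcal/mol: this step lies inside that span. Add the class's median to a barrier at M06-2X/def2-TZVP: in eight of ten or more of these steps the sum lay within 0.8 kcal/mol of the barrier at ωB97M-V/def2-TZVP; on a next step of the class allow for as much. For this step too the sum came within the allowance: 11.5 kcal/mol, 0.5 kcal/mol from its barrier at ωB97M-V/def2-TZVP.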